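`[Pd+:5](<-[OH:1][B-:3]1(OCCO1)[c:4]1ccc(F)cc1)(<-[P:6](C(C)(C)C)(C)C(C)(C)C)[c:2]1sc2c(c1CN(C)C/C=C/C#CC(C)(C)C)cccc2`

We begin with two aryl groups: the benzothienyl ring sits on Pd5 through C2, and the fluorophenyl ring sits on B3 through C4. Here is the step on our board: `[Pd+:5](<-[OH:1][B-:3]1(OCCO1)[c:4]1ccc(F)cc1)(<-[P:6](C(C)(C)C)(C)C(C)(C)C)[c:2]1sc2c(c1CN(C)C/C=C/C#CC(C)(C)C)cccc2>>[Pd:5]([c:4]1ccc(F)cc1)([c:2]1c(c2ccccc2s1)CN(C/C=C/C#CC(C)(C)C)C)(<-[P:6](C(C)(C)C)(C)C(C)(C)C)<-[OH:1][B:3]1OCCO1`. What happens here is the transmetalation of an aryl boronate to palladium. On boron we read C4, O1 and the oxygens of the glycol ring, a boronate, and the hydroxyl oxygen O1 gives its electrons to Pd5. Pd5 carries di-tert-butylmethylphosphine through P6. The drawing leaves it out, but C4 bridges B3 and Pd5 from the start. The neural network potential OrbMol v2 provided the energies and structures.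

The forecaster saw this drawing and no calculated values. The forecaster took palladium for a cationic square-planar center, with the phosphine opposite C4 and O1 opposite C2, and reasoned that the oxygen bridge already held C4 near the metal through a loose contact with the aryl pi system. Little reorganization seemed necessary, since the ring only had to slide from a face-on contact to a true sigma bond while B3 relaxed toward planarity. The fluorine made the aryl group slightly less nucleophilic, but the carbon-boron bond of the boronate stayed electron-rich and the metal strongly electrophilic, so a modest barrier looked likely, paid for mostly by the strain of the ring of Pd5, O1, B3 and C4 and partly by crowding from the tert-butyl groups. The step looked clearly downhill, with charge separation gone in the gas phase, a strong palladium-aryl bond formed and boron back in its planar, oxygen-stabilized form. The weak hold of the neutral hydroxyboron ligand opposite the strongly donating C2 appeared to limit that gain. At the transition state the forecaster pictured a palladium-carbon distance only slightly longer than a finished bond and a well-stretched carbon-boron bond, a somewhat early but well-advanced transfer.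

Now we read the calculation. Energies are gas-phase electronic energy, counted from the starting form, except where stated. We find a climb of 13.1 kcal/mol in electronic energy to the saddle point, and the thermal treatment gives a free energy barrier of 11.4 kcal/mol at 298 K (low modes after Grimme). A single starting conformer lies behind the barrier. The guess of 9.0 kcal/mol for the barrier in electronic energy turned out 4.1 kcal/mol too low. The potential approximates ωB97M-V with def2-TZVPD. The end lies 6.3 kcal/mol below the start in electronic energy, and in free energy at 298 K, the end minus the start is -7.6 kcal/mol. The guess for the end minus the start in electronic energy, -17.0 kcal/mol, proved 10.7 kcal/mol too low. We also write down a barrier of 19.4 kcal/mol in electronic energy for the way back.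

Now we turn to the bonds on the board. Pd5-C4 forms and C4-B3 breaks. Pd5-C4 runs from 2.34 Å through 2.12 Å at the top of the barrier to 2.04 Å. The forecast of 2.20 Å for the forming bond at the saddle point came out 0.08 Å too long. C4-B3 moves from 1.65 Å in the starting form to 2.06 Å at the top of the barrier. For the breaking bond at the saddle point the guess was 1.95 Å, 0.11 Å too short. B3-O1 passes from 1.53 Å in the starting form to 1.45 Å at the top of the barrier and to 1.39 Å in the final form. Pd5-O1 is 2.14 Å in the starting form and 2.17 Å at the top of the barrier, and Pd5-C2 goes from 1.97 Å through 1.98 Å at the top of the barrier to 1.97 Å. Pd5-P6 is 2.27 Å in the starting form, 2.35 Å at the top of the barrier and 2.39 Å in the final form. Around Pd5, C4 faces P6 and O1 faces C2 at the top of the barrier. No further arrangement of the groups round palladium was computed.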